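Colleague, how high is the barrier to turning the amide in this compound? Here is the drawing.

`c1c(-c2ccccc2)nc2n1C[CH2:4][N:1]([C@H:6]2CC1CCCCC1)[C:7]([CH:2]([CH3:5])C)=[O:3]`

No bond forms or breaks: this is a rotation around the bond from carbon to nitrogen of a tertiary amide. The bond in question, C7-N1, joins the carbonyl of an isobutyryl group to a ring nitrogen. Behind both geometries and energies stands OrbMol v2, a neural network potential. N1 sits in a six-membered ring fused to an imidazole, and that imidazole carries a phenyl group. On one side of N1 lies C4, a ring methylene. On the other lies C6, a ring methine that bears a cyclohexylmethyl group and is bonded to the imidazole carbon flanked by its nitrogens. C7 holds O3 and C2, the methine of the isopropyl group, with C5 as one of its methyls.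

The drawing leaves several things open. Which neighbour of N1 ends up beside O3? Does the nitrogen fold as the bond turns? Does C7-N1 stretch on the way up? Does the isopropyl group stay put?

C6 and C4 trade places: C6 is on the side of O3 in the starting form, C4 in the final form. At the top of the barrier the torsion O3-C7-N1-C4 comes to 70°; it is about 170° in the starting form and about 5° in the final form. The dihedral angle O3-C7-N1-C6 runs from about 5° through -60° at the top of the barrier to about 155°. At the top of the barrier both groups on N1 lean toward O3, one on each face of the carbonyl plane. In the starting form the sum of the three bond angles at N1 is 359°, at the top of the barrier about 340°, in the final form 353°. C7-N1 is 1.37 Å in the starting form, 1.44 Å at the top of the barrier and 1.38 Å in the final form. C7-O3 runs from 1.22 Å through 1.20 Å at the top of the barrier to 1.22 Å. C2-C7 turns as well on the way. At the top of the barrier the dihedral angle C5-C2-C7-O3 comes to -10°; it is about -95° in the starting form and about 130° in the final form.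

Now for the energies. Gas-phase electronic energy is meant, counted from the starting minimum, where nothing else is named. The rotation crosses a saddle point 16.3 kcal/mol above the start in electronic energy. One initial conformer underlies the barrier. The same step costs 15.6 kcal/mol as the free energy of activation at 298 K (low modes after Grimme). The potential approximates ωB97M-V/def2-TZVPD. Counted from the start, the final form is 1.7 kcal/mol higher in electronic energy. In free energy at 298 K, end minus start is 1.7 kcal/mol. That leaves 14.6 kcal/mol in electronic energy for the reverse step. Only one of the two paths over the top was followed.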